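`N[O:5][CH3:6].C[CH:7]=[CH2:1]`

In methoxyamine the oxygen O5 carries the methyl carbon C6 and an amino group, whose nitrogen bears two hydrogens. In propene the double bond joins C1, a terminal methylene carbon, to C7, which bears one hydrogen and a methyl group. Neither molecule carries a formal charge or contains a ring. The reaction as drawn is `N[O:5][CH3:6].C[CH:7]=[CH2:1]>>C[CH:7]([CH2:1][O:5]N)[CH3:6]`. This step is classed by the bonds that change in it: a carbon-carbon bond forms, a carbon-oxygen bond forms, a carbon-oxygen bond breaks and a carbon-carbon double bond becomes a single bond; the other members are steps that start from two molecules, taken from a public data set and computed anew, that share this pattern. The sorting looks at the changing bonds and at which of them share an atom, at nothing beyond in the molecules; the members hold up to 10 non-hydrogen atoms. The methyl group on O5 changes its point of attachment: C6-O5 breaks and C6-C7 forms, placing C6 on the internal alkene carbon. The oxygen takes up the terminal carbon instead, as O5-C1 forms, and C7-C1 drops to a single bond. These four changes fall in the same step, and at the saddle point C6, O5, C1 and C7 form a ring of four atoms. The product `C[CH:7]([CH3:6])[CH2:1][O:5]N` is new in two bonds: C7 now bears two methyl groups, one hydrogen and C1, and C1 bears two hydrogens and the aminooxy group. Electronic energies in the gas phase, barriers from the separated molecules; both levels on geometries from B3LYP-D3(BJ)/def2-SVP. This step's barrier is 70.4 kcal/mol at B3LYP-D3(BJ)/def2-SVP and 78.9 kcal/mol at ωB97M-V/def2-TZVP: it moves by +8.5 kcal/mol. The class's own record, 179 steps computed alike: a median move of +5.3 kcal/mol, eight of ten from +2.7 kcal/mol to +9.2 kcal/mol: this step lies inside that span. For a next step of this class computed alike, add the class's median to its barrier at B3LYP-D3(BJ)/def2-SVP and allow 3.9 kcal/mol either way for the barrier at ωB97M-V/def2-TZVP: it held in eight of ten or more of these steps. This step itself: 70.4 kcal/mol at B3LYP-D3(BJ)/def2-SVP against 78.9 kcal/mol at ωB97M-V/def2-TZVP, 8.5 kcal/mol apart; with the median added 75.7 kcal/mol, 3.2 kcal/mol apart: within the allowance. This step belongs to the 179 steps counted.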